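Look at the reacting atoms in `CC(=O)[CH:8]=[N+:2]=[N-:9].CN(C)[C:6]#[N:5]>>CC(=O)[C@@H:8]1[N:2]=[N:9][N:5]=[C:6]1N(C)C` and ask what each one carries as drawn. C8 bears one hydrogen and an acetyl group, so the carbonyl carbon of that group stands right next to it, with a methyl group beyond. N2, the central nitrogen of the diazo unit, carries the formal positive charge. N9, at the end of that unit, carries the formal negative charge and is bonded to N2 alone. Now turn to the other molecule, `CN(C)[C:6]#[N:5]`. C6 is the nitrile carbon, and it bears a dimethylamino group through that group's nitrogen, which holds two methyl groups. N5, at the other end of the triple bond, is bonded to C6 alone. As drawn, from left to right, this step is a 1,3-dipolar cycloaddition of a diazo compound to a nitrile.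

What has to happen between these atoms? Read the product, `CC(=O)[C@@H:8]1[N:2]=[N:9][N:5]=[C:6]1N(C)C`, and you can count the changes. Two bonds form: C8-C6 joins the two carbons, and N9-N5 joins the end nitrogen of the diazo unit to the nitrile nitrogen. C8-N2, drawn double in the diazo compound, drops to a single bond. C6-N5, drawn triple in the nitrile, drops to a double bond. N2-N9 is drawn double on both sides of the arrow.

What does the product look like? C8, N2, N9, N5 and C6 make up a ring of five atoms. Three of them come from the diazo compound and two from the nitrile. Walk round it and you meet single bonds at C8-N2, N9-N5 and C8-C6, and double bonds at N2-N9 and C6-N5.

Where do the groups end up? The acetyl group and the hydrogen stay on C8, and the dimethylamino group stays on C6. These two groups therefore sit on neighbouring ring atoms.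

And at the saddle point? There the reacting atoms form a ring of five atoms. How far have the two forming bonds come at that point, and where does this step stand among its like?

Energies are electronic, at B3LYP-D3(BJ)/def2-SVP in the gas phase, counted from the complex of the two partners; how far a bond has come means the share made of its change in Wiberg bond order between the path's two ends. This step's barrier is 29.3 kcal/mol and its reaction energy -8.7 kcal/mol. The saddle point in numbers: C8-C6 2.08 Å (bond order 0.40) and N9-N5 2.14 Å (bond order 0.33). At the saddle point the two forming bonds have come 35% of their way on the mean; its class, 53 steps computed alike, has a median of 33%, with eight of ten from 28% to 37%: this step lies inside that span. Cut in two at their median reaction energy, -10.0 kcal/mol, these steps part so: the more downhill half has its saddle points at a median of 31%, the other half at 36%: in this class the bonds have come less far at the saddle points of the more downhill steps; this step is of the less downhill half. Taken class by class, 154 classes computed alike: the classes' saddle points lie at a median of 26% in the third with the most downhill median reaction energies (-108.0 kcal/mol to -35.0 kcal/mol), 39% in the middle third, 51% in the third at the uphill end (-10.0 kcal/mol to +38.3 kcal/mol); this step's class, at -10.0 kcal/mol, belongs to the last third; for related steps textbooks know this direction, the more downhill the earlier the saddle point, as the Hammond postulate. Over the steps of this step's class the bond in C8-C6's place is the further along at the saddle point in 55 of every 100, the one in N9-N5's place in 0; in 45 the two are level or no call can be made; for this step no call can be made. Eight of ten or more of the steps of this step's class keep within 5 points of its median; allow for as much on a next step of the class; less far the more downhill that next step is.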